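Two drawings to start from, the first reaction `N[C:7](O)=[O:9].O[C:13]1([OH:14])C[CH2:12]1>>N[C:7](O)([OH:9])[CH2:12]C[C:13](O)=[O:14]` and the second reaction `C/[N:6]=[CH:1]/C.C[C:3](=O)[O:4]O>>C[N:6]([C:3](C)=O)[CH:1](C)[O:4]O`.

On the left of the first reaction stands C7, a carbon carrying an amino group, a hydroxyl group and a double bond to O9. Beside it stands a three-membered carbon ring. Ring carbon C13 carries two hydroxyl groups, one of them being O14 with its hydrogen H14. C12 is a ring methylene, and one unlabelled methylene completes the ring.

On the left of the second reaction stands an imine: C1 carries a methyl group and a hydrogen and has a double bond to N6, and N6 carries a methyl group. Beside it stands a peroxy acid. C3 carries a methyl group and a double bond to an unlabelled oxygen, and it has a single bond to O4. O4 in turn carries a terminal hydroxyl group.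

Now what has to change, ring drawing to begin with. C12 is the ring carbon that goes over to C7: C7-C12 forms and C12-C13 breaks, and the ring opens. H14 moves across too: O14-H14 breaks and O9-H14 forms. C13-O14 rises to a double bond and C7-O9 drops to a single bond. The reacting atoms C7, C12, C13, O14, H14 and O9 form a ring of six atoms at the transition state.

What's there at the end is an open chain. C7 now carries the amino group, its old hydroxyl group and a new hydroxyl group made of O9 and the former H14. Then comes C12, then the unlabelled methylene, then C13. C13 has become a carboxylic acid carbon, with a hydroxyl group and a double bond to O14. The double bond to oxygen has moved from one end of the chain to the other.

Next the imine drawing. Here C3 changes partners: N6-C3 forms and C3-O4 breaks. C1-O4 forms as well, and C1-N6 drops to a single bond. The reacting atoms N6, C3, O4 and C1 form a ring of four atoms at the transition state.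

At the end N6 is an amide nitrogen, carrying its methyl group, C1 and C3, and C3 still has its methyl group and its double bond to oxygen. C1 keeps its methyl group and its hydrogen and now bears O4. O4 still carries the terminal hydroxyl group, and that gives a hydroperoxide group on C1.

Side by side, without labels. Each drawing has a carbon with a double bond to oxygen among the reacting atoms. In the first reaction that double bond ends as a single bond, and in the second reaction it comes through untouched. The bond that breaks between heavy atoms is a carbon-carbon ring bond in the first reaction and a carbon-oxygen bond in the second reaction. Nitrogen sits on an amino group off to the side in the first reaction, and it stands among the reacting atoms in the second reaction. A ring appears in the drawing of the first reaction, and the second reaction has none on either side.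

Going by the bonds that change in the two drawings, one or more of the bonds that form or break in the first reaction end at a hydrogen atom, in the second reaction none does; both start from two molecules and end as one; the two are paired because their electronic barriers lie within 5.0 kcal/mol, their heavy atoms within three, they share no molecule and are not of one class.

The hydrogens of the first reaction sit on the amino group, the hydroxyl groups and the ring methylenes. Those of the second reaction sit on the methyl groups, on C1 and on the terminal hydroxyl group.

All barriers here stand at ωB97M-V/def2-TZVP on geometries from B3LYP-D3(BJ)/def2-SVP in the gas phase; each barrier is counted from the separated molecules. Zero-point and thermal terms come from a frequency calculation at B3LYP-D3(BJ)/def2-SVP, at 298.15 K.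

The first reaction's barrier in kcal/mol: electronic energy 44.6; with zero-point energy 43.6; enthalpy 43.1; free energy (harmonic, 1 atm) 55.4; free energy (low modes after Grimme, 1 M) 53.9.

For the second reaction, in kcal/mol: 43.5 in electronic energy, 44.8 with zero-point energy, 44.3 as an enthalpy, 57.5 as a free energy (harmonic, 1 atm), 55.7 as a free energy (low modes after Grimme, 1 M).

Moving the standard state from 1 atm to 1 M lowers both free-energy barriers by 1.9 kcal/mol at 298.15 K (RT ln 24.46): in each reaction two molecules become one saddle point. What is left of the last step once the standard state is set aside, +0.4 in the first reaction and +0.1 kcal/mol in the second, is the low modes' treatment after Grimme.

In electronic energy the first reaction's barrier is the higher by 1.1 kcal/mol; in free energy (low modes after Grimme, 1 M) the second reaction's is, by 1.8 kcal/mol: the order has turned round. Zero-point energy changes the first reaction's barrier less the second's by -2.3, the step to enthalpy by 0.0, the step to free energy by -0.9 and the last step by +0.3 kcal/mol; a plus raises the first reaction's barrier against the second's. No other step moves the gap as far as zero-point energy does; that step leads in 57 of every 100 pairs of this kind (a hydrogen at the changing bonds in one reaction alone; both from two molecules to one) chosen as this one is, computed alike, in which one step leads at all. With zero-point energy the first reaction's barrier changes by -1.0 and the second reaction's by +1.3 kcal/mol: the lower step is the first reaction's.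

In the ring-opening reaction, O14-H14 is the bond to hydrogen that breaks, and it sits on a hydroxyl group at the ring carbon C13. The drawings show nine bonds to hydrogen at the start of the first reaction and eleven at the start of the second. Above 2,500 cm-1 the first reaction has nine modes in the two separate molecules and eight at the saddle point, the second eleven and eleven; in both the first count equals the number of bonds to hydrogen atoms; in the first reaction one bond to hydrogen breaks, O14-H14, and one such mode is missing at the saddle point; in the second reaction none breaks and none is missing. The modes above 2,500 cm-1 move the first reaction's barrier by -6.3 and the second's by +1.2 kcal/mol: the first reaction's part is the lower; all other modes together move the first's by +5.3 and the second's by +0.1 kcal/mol.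

The zero-point step is the lower where a hydrogen is among the atoms whose bonds form or break, as in 67 of 100 pairs of this kind; here every pair of the kind is counted, whichever step leads, and only the two zero-point steps are compared. Stretches of bonds to hydrogen make up the modes above 2,500 cm-1; the first reaction's saddle point has one such stretch fewer than the two separate molecules, that of the bond to hydrogen that breaks, and that stretch's zero-point energy comes off the barrier; the modes above 2,500 cm-1 put 7.5 kcal/mol between the two zero-point steps, and all other modes together close 5.2 kcal/mol of that gap again.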